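Groups first, on the labelled drawing: `C[C:6](=[O:3])[CH:9]=[C:10]=[O:1].Clc1cccc([C:4]#[CH:8])c1>>C[c:6]1[o:3][cH:8][c:4](-c2cccc(Cl)c2)[c:10](=[O:1])[cH:9]1`. C6 carries a methyl group and the carbonyl oxygen O3. C9 stands next to C6 and carries one hydrogen. C10 stands next to C9 and holds O1. On the other partner, C4 bears the aryl ring with its chlorine. C8 is the terminal alkyne carbon and carries one hydrogen. Two bonds form: O3-C8 and C10-C4. The ring of the drawn product has six atoms.

The step drawn here, read from left to right, is a [4+2] cycloaddition of an alpha-oxoketene with an alkyne to a 4H-pyran-4-one.

Next, what a forecaster would expect from these structures. The forecaster judged C10 to be the most electrophilic site in the system. It reasoned that the acetyl group would make C10 more so. The forecaster reasoned that the alkyne would meet C10 in the dominant interaction. It expected O3 to lag as the oxygen end. The forecaster concluded that C10-C4 would develop first and O3-C8 would follow. It expected a single stage through one transition state with no intermediate. The forecaster argued that an alkyne would be a poor partner. It reasoned that the four-atom unit would have to pay for disrupting the ketene. The forecaster thought the reactive ketene carbon would lower that cost. It judged that these would balance in its figure for the barrier. It reasoned that C10-C4 would be well formed at the saddle point while O3-C8 would be only partly developed. The forecaster concluded that the transition state should be central, midway between reactants and product.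

I fix my terms now. Unless something else is named, an energy here is an electronic energy at B3LYP-D3(BJ)/def2-SVP in the gas phase, and a barrier is counted from the complex of the two partners. By bond order is meant the Wiberg bond order in the IAO basis, by charge the IAO charge.

I take O3 with C8 and C10 with C4 as my two pairs to watch. 3% into the stretch of the path in which the bonds change, the electronic energy at B3LYP-D3(BJ)/def2-SVP in the gas phase stands at 15.8 kcal/mol above the complex of the two partners; O3-C8 is 2.31 Å long (bond order 0.07), C10-C4 is 2.60 Å long (0.06).

Where does the transition state lie? The transition state lies at 35% of the stretch of the path in which the bonds change. The blind forecast that the transition state would be central does not hold: judged by how far the bond changes have come at the transition state, 24% on average (under 40% early, over 60% late), the transition state is early; the per cent of the stretch says where it lies on the way, which is another measure.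

Next I want the height of that saddle point. The calculation gives a 28.6 kcal/mol barrier in electronic energy above the complex of the two partners at ωB97M-V/def2-TZVP//B3LYP-D3(BJ)/def2-SVP in the gas phase. Beside it stands a 22.9 kcal/mol barrier in electronic energy above the complex of the two partners at B3LYP-D3(BJ)/def2-SVP in the gas phase. The blind forecast of 27.0 kcal/mol for the barrier in electronic energy above the complex of the two partners at B3LYP-D3(BJ)/def2-SVP in the gas phase lies 4.1 kcal/mol over the calculated value.

How many stages does the path run in? The blind forecast that the path would run in one stage holds: the path runs in one stage.

Do C10-C4 and O3-C8 change together or one after the other? C10-C4 and O3-C8 are about equally far along at the transition state. O3-C8 is half changed at 54% of the stretch of the path in which the bonds change, and C10-C4 is half changed at 54% of that stretch. The blind forecast that C10-C4 would change before O3-C8 along the path stays open: the calculation does not settle it.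

I read the same two bonds again. 76% into the stretch of the path in which the bonds change, the electronic energy at B3LYP-D3(BJ)/def2-SVP in the gas phase stands at 9.0 kcal/mol below the complex of the two partners; O3-C8 is 1.66 Å long (bond order 0.84), C10-C4 is 1.73 Å long (0.81). At 76% of that stretch the path is not yet at its end: the energy there lies 47.2 kcal/mol above the minimum at the product end of the path. The step has a reaction energy in electronic energy between the minima at the two ends of the path at B3LYP-D3(BJ)/def2-SVP in the gas phase that comes to -56.2 kcal/mol.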